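`CC(=O)OCc1cccc[c:4]1[N+:7]#[C-:5]`

On a benzene ring, the ring carbon C4 carries an isocyanide group through its nitrogen N7, and the ring carbon next to C4 carries a methylene group that bears an acetate ester through oxygen: `CC(=O)OCc1cccc[c:4]1[N+:7]#[C-:5]>>CC(=O)OCc1cccc[c:4]1[C:5]#[N:7]`. As drawn, from left to right, this step is a rearrangement of an isocyanide to a nitrile.

In the reactant the chain of the reacting atoms runs C4, N7, C5: the ring carbon is bonded to nitrogen, and C5 stands at the end of the group with no other substituent. N7 has a formal positive charge and C5 a formal negative charge, and these two atoms are joined by a triple bond. The ring has six carbons, and its two substituents stand on neighbouring ring carbons, an ortho arrangement. C4 has two ring neighbours besides N7: one is the carbon bearing the methylene group, and the other is a ring carbon bearing hydrogen. The side chain runs from the ring through the methylene carbon to the ester oxygen, then on to the carbonyl carbon and its methyl group. None of these side-chain atoms carries a label, and none of their bonds changes across the arrow. The six-membered ring is drawn the same on both sides.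

One bond forms and one breaks, both at the same ring carbon. C4-N7 breaks, and C4-C5 forms. In the product C4 bears C5 of a cyano group, N7 is the terminal atom, the triple bond between these two atoms remains, and both formal charges are gone.

Counted from the reactant at its lowest located minimum: electronic energies, gas phase, geometries from B3LYP-D3(BJ)/def2-SVP throughout. Between B3LYP-D3(BJ)/def2-SVP and B3LYP-D3(BJ)/def2-TZVP this step's barrier moves by -2.5 kcal/mol: from 41.8 kcal/mol to 39.3 kcal/mol. Over 192 steps of the class, computed alike, that change has a median of -2.8 kcal/mol; its middle eight tenths run from -3.4 kcal/mol to -2.5 kcal/mol: this step lies at the upper edge of that span. For a next step of this class computed alike: add the class's median to the barrier at B3LYP-D3(BJ)/def2-SVP and allow for 0.6 kcal/mol: so near the sum came to the barrier at B3LYP-D3(BJ)/def2-TZVP in eight of ten or more of these steps. This step's own sum, 39.0 kcal/mol, misses its barrier at B3LYP-D3(BJ)/def2-TZVP by 0.3 kcal/mol: within the allowance.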